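For the step below, what is "the barrier", and which numbers can stand under that name for one and the same saddle point?

In `C=C(OCC)/[CH:4]=[CH:3]\[CH:6]=[CH:5]/[CH3:1]>>C=C(OCC)[CH2:4]/[CH:3]=[CH:6]\[CH:5]=[CH2:1]`, C1 is a methyl carbon that carries H1, and it sits at the end of a chain of four carbons, C5, C6, C3 and C4. C4, at the opposite end of that chain, carries a vinyl group whose inner carbon bears an ethoxy group. Comparing the two sides as drawn, H1-C1 breaks and H1-C4 forms. C1-C5 rises to a double bond, and so does C6-C3; C5-C6 drops to a single bond, and so does C3-C4. As drawn, from left to right, this step is a [1,5]-sigmatropic hydrogen shift.

Several questions stay open. How high does the saddle point stand above the reactant? How far does that height move from one kind of energy to the next, and how far with the starting point of the count? Where does the step lead?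

The answer needs a convention: unless something else is named, barriers are counted from the reactant at its lowest located minimum and given in electronic energy, in the gas phase, at ωB97M-V/def2-TZVP//B3LYP-D3(BJ)/def2-SVP. On this basis the calculation gives a barrier of 41.2 kcal/mol in electronic energy above the reactant at its lowest located minimum at ωB97M-V/def2-TZVP//B3LYP-D3(BJ)/def2-SVP in the gas phase. That is the bare electronic energy; the other kinds of energy come next, for the same saddle point.

With zero-point energy the step has a barrier of 38.2 kcal/mol in electronic energy with zero-point energy above the reactant at its lowest located minimum at ωB97M-V/def2-TZVP//B3LYP-D3(BJ)/def2-SVP in the gas phase. Next comes a barrier of 37.3 kcal/mol in enthalpy above the reactant at its lowest located minimum at ωB97M-V/def2-TZVP//B3LYP-D3(BJ)/def2-SVP in the gas phase. Then the calculation arrives at a barrier of 39.5 kcal/mol in free energy (harmonic, 1 atm) above the reactant at its lowest located minimum at ωB97M-V/def2-TZVP//B3LYP-D3(BJ)/def2-SVP in the gas phase.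

The treatment of low modes after Grimme places each vibration's entropy between that of a harmonic oscillator and that of a free rotor, the softer the vibration, the closer to the rotor, while zero-point energy and enthalpy stay harmonic. With that treatment the step has a barrier of 39.4 kcal/mol in free energy (low modes after Grimme, 1 atm) above the reactant at its lowest located minimum at ωB97M-V/def2-TZVP//B3LYP-D3(BJ)/def2-SVP in the gas phase. A switch of standard state gives a barrier of 39.5 kcal/mol in free energy (harmonic, 1 M) above the reactant at its lowest located minimum at ωB97M-V/def2-TZVP//B3LYP-D3(BJ)/def2-SVP in the gas phase for the harmonic treatment and a barrier of 39.4 kcal/mol in free energy (low modes after Grimme, 1 M) above the reactant at its lowest located minimum at ωB97M-V/def2-TZVP//B3LYP-D3(BJ)/def2-SVP in the gas phase for the treatment after Grimme.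

Every figure so far starts from the reactant at its lowest located minimum. The minimum at the reactant end of the path is a starting point of its own. That start brings a barrier of 37.0 kcal/mol in electronic energy above the minimum at the reactant end of the path at ωB97M-V/def2-TZVP//B3LYP-D3(BJ)/def2-SVP in the gas phase.

The step has a reaction energy that comes to 0.7 kcal/mol in electronic energy between the minima at the two ends of the path at ωB97M-V/def2-TZVP//B3LYP-D3(BJ)/def2-SVP in the gas phase. The geometry level returns a reaction energy that comes to 2.4 kcal/mol in electronic energy between the minima at the two ends of the path at B3LYP-D3(BJ)/def2-SVP in the gas phase.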